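Two groups stand out in this drawing, a trifluoromethyl group on one molecule and an aldehyde group on the other: `C[N-:8][N+:5]#[C:7]C(F)(F)F.C[C:6]#[C:9]C=O>>C[n:8]1[n:5][c:7](C(F)(F)F)[c:6](C)[c:9]1C=O`. As drawn, from left to right, this step is a 1,3-dipolar cycloaddition of a nitrile imine to an alkyne. The left-hand molecule is the nitrile imine, a chain of C7, N5 and N8, with the trifluoromethyl group on C7 and a methyl group on N8. It carries a formal positive charge on N5 and a formal negative charge on N8, and C7-N5 is drawn as a triple bond. The other molecule is the alkyne, with its triple bond C6-C9, a methyl group on C6 and the aldehyde group on C9. On the right stands one neutral molecule, a five-membered ring of N8, N5, C7, C6 and C9. Two bonds are new there. C7-C6 forms between the carbon bearing the trifluoromethyl group and the carbon bearing the methyl group. N8-C9 closes the ring, joining the methylated nitrogen to the carbon bearing the aldehyde group. No pair of bonded atoms comes apart. C7-N5 drops to a double bond in the ring as drawn, and C6-C9 drops to a double bond as well. Energies, geometries and harmonic frequencies alike come from B3LYP-D3(BJ)/def2-SVP, gas phase; the class is one in which two molecules become one; both reaction energies are differences between the separate, relaxed molecules of the two sides, product side less reactant side. For this step the calculation gives a reaction energy of -119.6 kcal/mol in electronic energy and of -113.9 kcal/mol with zero-point energy: its correction is +5.7 kcal/mol. Every vibration keeps some energy even at absolute zero, its zero-point energy; two molecules end as one, so free motion has turned into further vibrations, and the product side holds more zero-point energy. Whatever the class, over 22,029 computed steps in which two molecules become one, the largest with 28 non-hydrogen atoms, the correction has a median of +4.5 kcal/mol, and four in five lie between +3.4 kcal/mol and +5.6 kcal/mol; a step of an unknown class can go by this: add 4.5 kcal/mol to its electronic reaction energy, give or take 1.1 kcal/mol. That count is mostly of cycloadditions, though, and a whole class of any kind can lie outside its margin. Among 384 counted steps of this class the median correction is +5.8 kcal/mol; +5.3 kcal/mol to +7.0 kcal/mol holds four in five; the step told here stands inside that range. To estimate the reaction energy with zero-point energy of a further step of this class, add 5.8 kcal/mol to its electronic reaction energy and allow 1.2 kcal/mol (how far that range reaches from its median); a margin here is on the correction alone, not on the reaction energy's own accuracy. On this step, by the count of molecules alone, -119.6 kcal/mol plus 4.5 kcal/mol gives -115.1 kcal/mol, 1.2 kcal/mol from the computed -113.9 kcal/mol: outside the count's margin of 1.1 kcal/mol. By the class's median, -119.6 kcal/mol plus 5.8 kcal/mol, the estimate for this step is -113.8 kcal/mol: a gap of 0.1 kcal/mol to the computed -113.9 kcal/mol, inside the class's margin of 1.2 kcal/mol; here the class's rule comes nearer.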